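`CS(=O)(=O)/[CH:8]=[CH:9]/[CH:6]=[CH2:3].C[C:5](C(=O)C(F)(F)F)=[CH2:4]`

I begin with the ring of six reacting atoms, C3, C6, C9, C8, C4 and C5, and I write the step down: `CS(=O)(=O)/[CH:8]=[CH:9]/[CH:6]=[CH2:3].C[C:5](C(=O)C(F)(F)F)=[CH2:4]>>CS(=O)(=O)[C@H:8]1[CH:9]=[CH:6][CH2:3][C@:5](C)(C(=O)C(F)(F)F)[CH2:4]1`. As drawn, from left to right, this step is a Diels-Alder reaction. I read the first partner along its chain. C8 carries the methylsulfonyl group, C9 and C6 stand in the middle, and C3 is a methylene end. The second partner has its double bond between C4 and C5. C5 carries a methyl group and the trifluoroacetyl group. I mark the changes next. C3-C5 forms. C8-C4 forms. C9-C8, C3-C6 and C5-C4 each drop to a single bond. C6-C9 rises to a double bond. The calculation has an exo transition state, with the carbonyl of the trifluoroacetyl group s-cis to the C5-C4 double bond.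

So the open questions are plain. How high is the barrier? From which starting point do I count it? How far does the number move with the level of theory and with the medium? I fix the convention before I take any number: energies are given in electronic energy at ωB97M-V/def2-TZVP//B3LYP-D3(BJ)/def2-SVP in the gas phase and a barrier is counted from the separated molecules, unless something else is named. The calculation gives a 16.8 kcal/mol barrier above the separated molecules, in electronic energy at ωB97M-V/def2-TZVP//B3LYP-D3(BJ)/def2-SVP in the gas phase.

That is my first zero. The two partners also form a complex, and I take that as my second zero. This count has a 19.6 kcal/mol barrier above the complex of the two partners, in electronic energy at ωB97M-V/def2-TZVP//B3LYP-D3(BJ)/def2-SVP in the gas phase.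

Now I go to the level at which the geometries were optimised, and I compare the two zeros there. Counted from the complex of the two partners the barrier in electronic energy at B3LYP-D3(BJ)/def2-SVP in the gas phase is 7.9 kcal/mol higher than counted from the separated molecules. The depth of the complex is no sharp number here: in a double-zeta basis close partners borrow each other's basis functions, and that lowers both the complex and the transition state by a few kcal/mol against the separated molecules.

Next I keep the geometries and change the level. The barrier in electronic energy above the separated molecules in the gas phase, always with the saddle point and the minima on both sides as optimised at B3LYP-D3(BJ)/def2-SVP, comes to 7.0 kcal/mol at B3LYP-D3(BJ)/def2-SVP, 21.0 kcal/mol at B3LYP/6-31G(d), 5.5 kcal/mol at PBE0-D3(BJ)/def2-SVP and 16.8 kcal/mol at ωB97M-V/def2-TZVP. I measure each shift against the geometry's own level. One comparison is this: going from B3LYP-D3(BJ)/def2-SVP to B3LYP/6-31G(d)//B3LYP-D3(BJ)/def2-SVP, in electronic energy in the gas phase, raises the barrier, counted from the separated molecules, by 14.0 kcal/mol. The other comparison is this: going from B3LYP-D3(BJ)/def2-SVP to PBE0-D3(BJ)/def2-SVP//B3LYP-D3(BJ)/def2-SVP, in electronic energy in the gas phase, lowers the barrier, counted from the separated molecules, by 1.5 kcal/mol.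

I add the continuum media last, one at a time. First, going from the gas phase to the SMD (solvation model based on density) continuum model of acetonitrile at B3LYP-D3(BJ)/def2-SVP, in electronic energy, moves the barrier, counted from the separated molecules, by 0.4 kcal/mol: the two values count as about the same. Then, going from the gas phase to a conductor-like polarizable continuum model of toluene at B3LYP-D3(BJ)/def2-SVP, in electronic energy, moves the barrier, counted from the separated molecules, by 0.6 kcal/mol: the two values count as about the same. Finally, going from the gas phase to the SMD (solvation model based on density) continuum model of toluene at B3LYP-D3(BJ)/def2-SVP, in electronic energy, moves the barrier, counted from the separated molecules, by 0.7 kcal/mol: the two values count as about the same.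

Where does the step lead? The step has a reaction energy of -37.2 kcal/mol between the minima at the two ends of the path, in electronic energy at B3LYP-D3(BJ)/def2-SVP in the gas phase. The path shows a reaction energy of -41.2 kcal/mol between the minima at the two ends of the path, in electronic energy at ωB97M-V/def2-TZVP//B3LYP-D3(BJ)/def2-SVP in the gas phase.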